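The diene `[CH2:7]=[CH:4]/[CH:1]=[CH:2]/Cl` carries a chlorine on C2 and ends in an unsubstituted methylene group at C7. The aldehyde partner is `CC(C)[CH:8]=[O:3]` in the isopropyl member and `[O:3]=[CH:8]C1CC1` in the cyclopropyl member. Two bonds form, C7-C8 and C2-O3, and each member ends as a six-membered ring that contains O3. C4-C1 rises to a double bond, while C7-C4, C1-C2 and C8-O3 each drop to a single bond. The one change is the group on C8. It stands directly on a reacting atom: C8 is the carbonyl carbon that forms the new bond to C7.

The forecaster reasoned that the aldehyde would act as the electrophile at C8. The forecaster argued that the bent ring bonds of cyclopropyl would conjugate with the carbonyl and stabilise the free aldehyde. It reasoned that this stabilisation would be partly lost at the transition state. The forecaster thought that extra donation into C8 would make that carbon a poorer electrophile. Isopropyl was thought to lack any strong orbital coupling to the carbonyl. The forecaster expected the isopropyl member to have the lower barrier and guessed a size for the gap.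

What follows is electronic energy at ωB97M-V/def2-TZVP on geometries from B3LYP-D3(BJ)/def2-SVP in the gas phase wherever nothing else is named, with each barrier counted from the separated molecules. The blind forecast that the isopropyl member would have the lower barrier holds: the barrier in electronic energy above the separated molecules at ωB97M-V/def2-TZVP//B3LYP-D3(BJ)/def2-SVP in the gas phase for the isopropyl member, 25.4 kcal/mol, is lower than that for the cyclopropyl member, 27.7 kcal/mol. Turning to the size of the gap, the blind forecast of 1.5 kcal/mol for the gap by which the isopropyl member would lie below the other, both barriers taken in electronic energy above the separated molecules at ωB97M-V/def2-TZVP//B3LYP-D3(BJ)/def2-SVP in the gas phase, came out 0.8 kcal/mol too small, which counts as a hit. In the calculation, the barrier in electronic energy above the separated molecules at ωB97M-V/def2-TZVP//B3LYP-D3(BJ)/def2-SVP in the gas phase of the isopropyl member lies 2.3 kcal/mol below that of the cyclopropyl member.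

The next bonds to ask about are C7-C8, which ends at the carbon that bears the varied group, and C2-O3, which closes the ring at the chlorine-bearing carbon. By bond order is meant the Wiberg bond order in the IAO basis, by charge the IAO charge, at B3LYP-D3(BJ)/def2-SVP. At the transition state of the isopropyl member, C7-C8 is further along than C2-O3. At the transition state of the cyclopropyl member, C2-O3 is less advanced than C7-C8. Across the reacting atoms, the two members are about the same in the mean share of their change in bond order that the two forming bonds have made, the charge on C7, the charge on C2, the charge on C8, the charge on O3 and the synchronicity, all at the transition state. Along the path, the transition state is central in both members. The step ends at the ring products `CC(C)[C@@H]1CC=C[C@H](Cl)O1` and `Cl[C@H]1C=CC[C@@H](C2CC2)O1`, and the reaction energy in electronic energy between the separate, relaxed molecules of the two sides at ωB97M-V/def2-TZVP//B3LYP-D3(BJ)/def2-SVP in the gas phase for the isopropyl member, -28.7 kcal/mol, is lower than that for the cyclopropyl member, -27.5 kcal/mol. Beside these figures stands a second pair of barriers: the barrier in electronic energy above the separated molecules at B3LYP-D3(BJ)/def2-SVP in the gas phase for the cyclopropyl member, 23.8 kcal/mol, is higher than that for the isopropyl member, 20.9 kcal/mol.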